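Begin with what is certain, the drawing: `COc1cccc(/[CH:2]=[CH:1]\[CH2:4][N:7]=[N+:6]=[N-:5])c1>>COc1cccc([C@H:2]([CH:1]=[CH2:4])[N:5]=[N+:6]=[N-:7])c1`. C2 carries the aryl ring, which has a methoxy group at its meta position, and a double bond joins C2 to C1. C1 carries one hydrogen and is joined to C4. C4 is a methylene end, and it holds the azide through N7. N5, the terminal nitrogen of that azide, has no bond to carbon in the reactant. In the product, N5 stands on C2, next to the aryl ring, while C4 is the methylene end of a vinyl group.

As drawn, from left to right, this step is a [3,3]-sigmatropic shift of an allylic azide (Winstein rearrangement).

What must change is plain enough. N5-C2 forms and N7-C4 breaks. C1-C2 drops to a single bond, and C4-C1 rises to a double bond. The drawing leaves the rest open. Does N7-C4 give way while N5-C2 is still unformed, or do the two bonds move as a pair? Is there any intermediate on the way?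

A saddle point has to be established before anything is read from it. The optimised structure has a single imaginary frequency of 291i cm-1. How long are the two bonds there? This structure shows lengths of 2.16 Å for N5-C2 and 2.18 Å for N7-C4 at the transition state.

Equal lengths need not mean equal progress, and that has to be checked. Bond orders are Wiberg bond orders in the IAO basis and charges are IAO charges, at B3LYP-D3(BJ)/def2-SVP. At this geometry there is an N5-C2 bond order of 0.32 at the transition state, with an N7-C4 bond order of 0.32. Measured against where each bond starts and ends, N5-C2 stands at 35% of its change in bond order, and N7-C4 stands at 67% of its change in bond order. Where, then, does the structure lie between reactant and product? The two forming and breaking bonds have made 51% of their change in bond order on average, and the saddle point is central.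

Does the sequence of events bear scrutiny along the whole path? Along the path N5-C2 lags behind N7-C4. Is there a pause anywhere? In the calculation, along the path the bonds change in one stage.

The azide itself deserves a look, since its links are drawn double on both sides. The saddle point has an N6-N5 bond order of 1.89 at the transition state and an N7-N6 bond order of 1.92.

Does charge shift at the atoms of the new bond? N5 has -0.19 e on N5 at the reactant end of the path, set beside -0.32 e on N5 at the transition state. C2 has -0.14 e on C2 at the reactant end of the path, set beside -0.03 e on C2 at the transition state.

Only now can the energy be asked for: how high is the climb? Read every energy as free energy (low modes after Grimme, 1 M) at ωB97M-V/def2-TZVP on geometries from B3LYP-D3(BJ)/def2-SVP in the gas phase unless the sentence names something else, and every barrier as measured from the reactant at its lowest located minimum. The step comes out with a barrier of 28.0 kcal/mol above the reactant at its lowest located minimum, in free energy (low modes after Grimme, 1 M) at ωB97M-V/def2-TZVP//B3LYP-D3(BJ)/def2-SVP in the gas phase. And where does it end? The path closes with a -0.6 kcal/mol reaction energy between the reactant and the product, each at its lowest located minimum, in free energy (low modes after Grimme, 1 M) at ωB97M-V/def2-TZVP//B3LYP-D3(BJ)/def2-SVP in the gas phase.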